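`COC(=O)[C:5]#[N+:3][S-:1].c1cc([C:6]2=[CH:4]CCC2)co1`

The bonds to account for are C5-C6, S1-C4, C5-N3 and C6-C4, all four labelled in the drawn reaction: `COC(=O)[C:5]#[N+:3][S-:1].c1cc([C:6]2=[CH:4]CCC2)co1>>COC(=O)[C:5]1=[N:3][S:1][C@@H:4]2CCC[C@:6]12c1ccoc1`. The step drawn here, read from left to right, is a 1,3-dipolar cycloaddition of a nitrile sulfide to an alkene.

The nitrile sulfide, `COC(=O)[C:5]#[N+:3][S-:1]`, offers a chain of three reacting atoms: C5, N3 and S1. C5 is triple-bonded to N3, N3 carries the formal positive charge, and S1, at the end of the chain, carries the formal negative charge. Beyond the chain, C5 bears a methyl ester group, joined through the carbonyl carbon. N3 and S1 bear nothing else.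

The alkene, `[CH:4]1=[C:6](c2ccoc2)CCC1`, is a cyclopentene with C6-C4 as its ring double bond, and its two ends differ. C6 carries a furan ring, joined through a ring carbon that is not next to the furan oxygen, and has no hydrogen. C4 carries one hydrogen. Three methylene groups complete the ring between them.

The pairing as drawn pute C5 on C6, the carbon with the furan, and S1 on C4, the carbon with the hydrogen. C5-C6 forms and S1-C4 forms, and no bond breaks outright. In the same step, C6-C4 drops to a single bond and C5-N3 drops from a triple to a double bond.

The product is `COC(=O)[C:5]1=[N:3][S:1][C@@H:4]2CCC[C@:6]12c1ccoc1`. Its new five-membered ring holds C5, N3, S1, C4 and C6, and shares the C4-C6 edge with the carbocycle. C5 now bears the ester and a double bond to N3, C6 is a quaternary centre bearing the furan, and C4 bears sulfur and its hydrogen. Both C4 and C6 are drawn as defined stereocentres, and the formal charges are gone.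

Electronic energies in the gas phase, barriers from the separated molecules; both levels on geometries from B3LYP-D3(BJ)/def2-SVP. This step's barrier reads 2.9 kcal/mol at B3LYP-D3(BJ)/def2-SVP and 7.0 kcal/mol at B3LYP-D3(BJ)/def2-TZVP, a move by +4.1 kcal/mol. The 453 steps of its class computed alike show +3.0 kcal/mol in the median for that change, eight of ten between +2.2 kcal/mol and +4.1 kcal/mol: this step lies at the upper edge of that span. What to allow for on a next step of this class computed alike: 1.1 kcal/mol around the barrier at B3LYP-D3(BJ)/def2-SVP with the class's median added, as in eight of ten or more of these steps. Tried on this step: 5.9 kcal/mol expected, 7.0 kcal/mol found at B3LYP-D3(BJ)/def2-TZVP: off by 1.1 kcal/mol, inside the allowance.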